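`c1cc(/[CH:6]=[CH:5]/[CH2:9][O:4][C:7]#[N:3])ccn1`

Groups at the reacting atoms, as drawn: C6 bears a pyridine ring, joined through the ring carbon opposite the ring nitrogen, plus one hydrogen; C5 bears one hydrogen; C9 is a methylene carbon bonded to O4. The step as drawn: `c1cc(/[CH:6]=[CH:5]/[CH2:9][O:4][C:7]#[N:3])ccn1>>c1cc([C@H:6]([N:3]=[C:7]=[O:4])[CH:5]=[CH2:9])ccn1`. As drawn, from left to right, this step is a [3,3]-sigmatropic rearrangement of an allylic cyanate or thiocyanate to an isocyanate or isothiocyanate.

The reactant `[N:3]#[C:7][O:4][CH2:9]/[CH:5]=[CH:6]/c1ccncc1` has one open chain on the pyridine ring: C6 and C5 are joined by a double bond, drawn trans, then comes C9, then O4, then C7, and C7 ends in a triple bond to N3. O4 is the oxygen of the cyanate group, and N3 is its terminal atom, bonded to C7 alone. The two ends of this chain are C6 and N3.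

One bond forms and one breaks. N3-C6 is the new bond, joining the two ends of the chain; O4-C9 breaks. The other bonds along the chain change order as drawn: C7-O4 rises to a double bond, C9-C5 rises to a double bond, C5-C6 drops to a single bond, and N3-C7 goes from triple to double. At the saddle point the reacting atoms form a ring of six atoms. The pyridine ring stays on C6 on both sides of the arrow, and none of its bonds is among those that change.

In the product `[CH2:9]=[CH:5][C@@H:6]([N:3]=[C:7]=[O:4])c1ccncc1`, C6 is a stereocentre, drawn as one configuration: it bears the pyridine ring, one hydrogen, C5 and N3 of the new isocyanate group. The carbon-carbon double bond now stands at the end of the chain, as a vinyl group, and O4 is bonded to C7 alone.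

Geometries from B3LYP-D3(BJ)/def2-SVP; on them electronic energies in the gas phase, barriers from the reactant at its lowest located minimum. 14.1 kcal/mol at B3LYP-D3(BJ)/def2-SVP, 19.0 kcal/mol at ωB97M-V/def2-TZVP: this step's barrier moves by +4.9 kcal/mol between the two. Eight of ten of the 165 steps of its class computed alike show a move between +4.1 kcal/mol and +6.9 kcal/mol, with a median of +5.1 kcal/mol: this step lies inside that span. In eight of ten or more of these steps the class's median, added to the barrier at B3LYP-D3(BJ)/def2-SVP, gave the barrier at ωB97M-V/def2-TZVP to within 1.8 kcal/mol: on a next step of the class computed alike allow for that much. For this step too the sum came within the allowance: 19.2 kcal/mol, 0.2 kcal/mol from its barrier at ωB97M-V/def2-TZVP.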